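`CO[C:1]([O:9][C@@H:3](c1ccoc1)[CH:7]=[CH2:8])=[CH2:5]`

The bonds change within a ring of six atoms, C5, C1, O9, C3, C7 and C8, which the calculation finds in a chair shape at the transition state. The reactant `CO[C:1]([O:9][C@@H:3](c1ccoc1)[CH:7]=[CH2:8])=[CH2:5]` holds this chain open at one place. C1 carries a methoxy group, a double bond to the methylene carbon C5 and a single bond to O9. O9 is bound to C3, the stereocentre that bears the furyl ring and the vinyl group C7=C8. The two methylene ends C5 and C8 are not joined in the reactant. In the product `CO[C:1](=[O:9])[CH2:5][CH2:8]/[CH:7]=[CH:3]/c1ccoc1` they are. C5-C8 forms and O9-C3 breaks. C1-O9 rises to a double bond, so the carbon that held two oxygen atoms and a methylene group becomes the carbon of a methyl ester. C5-C1 drops to a single bond, C7-C8 drops to a single bond, and C3-C7 rises to a double bond, now placed next to the furyl ring. One bond forms, one breaks, and four change their order in the same step.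

How high does the saddle point of this step lie? And does one number answer that question, or does the answer depend on how the energy of the same geometries is evaluated? A convention comes before any energy: the level is ωB97M-V/def2-TZVP//B3LYP-D3(BJ)/def2-SVP in the gas phase and the energies are given in electronic energy, unless something else is named; a barrier is counted from the reactant at its lowest located minimum. Under it, the chair saddle point presents a 22.1 kcal/mol barrier in electronic energy above the reactant at its lowest located minimum at ωB97M-V/def2-TZVP//B3LYP-D3(BJ)/def2-SVP in the gas phase.

What do other levels give for these same structures? The comparison is direct: with the saddle point and the minima on both sides kept as optimised at B3LYP-D3(BJ)/def2-SVP, the barrier in electronic energy above the reactant at its lowest located minimum in the gas phase comes to 16.1 kcal/mol at B3LYP-D3(BJ)/def2-SVP, 14.4 kcal/mol at B3LYP-D3(BJ)/6-31G(d), 22.6 kcal/mol at M06-2X/6-31G(d), 23.2 kcal/mol at ωB97X-D/def2-SVP and 22.1 kcal/mol at ωB97M-V/def2-TZVP. Each entry can be set against the level of the geometry itself. With the functional kept and the basis exchanged, in electronic energy in the gas phase, the change from B3LYP-D3(BJ)/def2-SVP to B3LYP-D3(BJ)/6-31G(d)//B3LYP-D3(BJ)/def2-SVP lowers the barrier, counted from the reactant at its lowest located minimum, by 1.7 kcal/mol. For another functional, in electronic energy in the gas phase, the change from B3LYP-D3(BJ)/def2-SVP to M06-2X/6-31G(d)//B3LYP-D3(BJ)/def2-SVP raises the barrier, counted from the reactant at its lowest located minimum, by 6.5 kcal/mol. For the third, in electronic energy in the gas phase, the change from B3LYP-D3(BJ)/def2-SVP to ωB97X-D/def2-SVP//B3LYP-D3(BJ)/def2-SVP raises the barrier, counted from the reactant at its lowest located minimum, by 7.1 kcal/mol.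

What does a surrounding medium do to the barrier? For the first model of toluene, going from the gas phase to a conductor-like polarizable continuum model of toluene at B3LYP-D3(BJ)/def2-SVP, in electronic energy, moves the barrier, counted from the reactant at its lowest located minimum, by 0.8 kcal/mol, which counts as about the same. For the second, going from the gas phase to the SMD (solvation model based on density) continuum model of toluene at B3LYP-D3(BJ)/def2-SVP, in electronic energy, moves the barrier, counted from the reactant at its lowest located minimum, by 0.8 kcal/mol, which counts as about the same. With acetonitrile as the medium, going from the gas phase to a conductor-like polarizable continuum model of acetonitrile at B3LYP-D3(BJ)/def2-SVP, in electronic energy, lowers the barrier, counted from the reactant at its lowest located minimum, by 1.6 kcal/mol. In the other model of that medium, going from the gas phase to the SMD (solvation model based on density) continuum model of acetonitrile at B3LYP-D3(BJ)/def2-SVP, in electronic energy, lowers the barrier, counted from the reactant at its lowest located minimum, by 1.4 kcal/mol.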